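What sits on and next to the reacting atoms, as drawn? The step is `CC(O)(O)[CH:6](C)[N+:5]#[C-:1]>>CC(O)(O)[CH:6](C)[C:1]#[N:5]`. A class here gathers steps in which the same bonds change; in this step a carbon-carbon bond forms and a carbon-nitrogen bond breaks; its fellow members are steps that start from one molecule, from a public data set, recomputed here. In the steps of one class the same bonds change and the same ones share an atom; the members have at most 10 non-hydrogen atoms.

Which group stands on the reacting carbon? The reactant `[C-:1]#[N+:5][CH:6](C)C(C)(O)O` is a single open-chain molecule with an isocyano group on C6. N5 is bonded to C6 and joined by a triple bond to the terminal carbon C1; N5 carries a formal positive charge and C1 a formal negative charge.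

What else does C6 hold? It bears one hydrogen and a methyl group, and its remaining bond goes to a neighbouring carbon. That neighbour carries two hydroxyl groups and a second methyl group.

Which bonds change? One bond breaks and one forms, and both lie at C6. C6-N5 breaks, which detaches the nitrogen end of the isocyano group from C6. C6-C1 forms, which attaches the former terminal carbon in its place.

What is new in the product? In `C[CH:6]([C:1]#[N:5])C(C)(O)O` C6 bears C1 as part of a cyano group, N5 is the terminal atom of that group, bonded to no other atom, and the formal charges of the reactant are gone.

The two barriers told here count from the minimum at the reactant end of the path; in this class one molecule passes through the saddle point; all at B3LYP-D3(BJ)/def2-SVP, geometries and harmonic frequencies too, as an ideal gas at 298.15 K and 1 atm. A free energy of activation holds more than the electronic barrier: the changes in zero-point energy and thermal enthalpy, and the entropy change times minus the temperature. For this step the calculation gives 42.9 kcal/mol in electronic energy and 41.3 kcal/mol in free energy: its correction is -1.6 kcal/mol. Among 135 steps of this class the correction runs from -3.1 kcal/mol to -0.2 kcal/mol in four cases of five, with -1.6 kcal/mol as its median; the step told here lies inside that range. The rule to carry over: electronic barrier less 1.6 kcal/mol gives the barrier in free energy, within 1.5 kcal/mol for at least four in five counted steps. For this step the median correction gives 41.3 kcal/mol, the computed barrier 41.3 kcal/mol: a gap of 0.0 kcal/mol, inside the margin.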